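Which bonds have to be made and broken in this step, `C/[CH:1]=[N:9]\N.C=[C:5](C)[NH2:8]>>C=[C:5](C)[N:9](N)[CH:1](C)[NH2:8]`? The steps of its class are taken from two public data sets and computed anew: those in which the same pattern of bonds between the same elements forms, breaks and changes in order.

Two new bonds are needed: N8-C1 forms and C5-N9 forms. One bond has to go: C5-N8 breaks. The remaining change lies in the double bond of the hydrazone: C1-N9 drops to a single bond. Carbon C1 and nitrogen N9 stay joined on both sides of the arrow.

What does each molecule bring to these atoms? The molecule `C/[CH:1]=[N:9]\N` is a hydrazone. Its C1 carries a hydrogen and a methyl group and is double-bonded to N9, and N9 carries an unlabelled amino group. The molecule `C=[C:5](C)[NH2:8]` is an enamine with a free amino group. Its C5 carries N8, a methyl group and a double bond to a methylene end, and N8 carries two hydrogens.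

What stays as it is? No hydrogen changes its place: N8 bears two hydrogens on both sides of the arrow, and C1 keeps its one hydrogen. The methyl groups on C1 and C5, the amino group on N9 and the double bond to the methylene end all appear unchanged in the product.

Which atoms make up the saddle point of this step? There the reacting atoms form a ring of four atoms: C1, N9, C5 and N8.

What is new in the product, `C=[C:5](C)[N:9](N)[CH:1](C)[NH2:8]`? N9 now bears three single bonds, to C1, to C5 and to its amino group. C1 now bears four single bonds, one of them to N8. C5 is bound to N9 in place of N8.

Electronic energies in the gas phase, barriers from the separated molecules; both levels on geometries from B3LYP-D3(BJ)/def2-SVP. This step's barrier is 64.3 kcal/mol at M06-2X/def2-TZVP and 63.6 kcal/mol at ωB97M-V/def2-TZVP: it moves by -0.7 kcal/mol. Among the 106 steps of its class computed alike the median move is -0.8 kcal/mol; between -1.7 kcal/mol and 0.0 kcal/mol lie eight of ten: this step lies inside that span. For a next step of this class computed alike: add the class's median to the barrier at M06-2X/def2-TZVP and allow for 0.9 kcal/mol: in eight of ten or more of these steps the sum lay that near the barrier at ωB97M-V/def2-TZVP. This step's own sum, 63.5 kcal/mol, misses its barrier at ωB97M-V/def2-TZVP by 0.1 kcal/mol: within the allowance; with nothing added the two barriers lie 0.7 kcal/mol apart; this step is one of the 106 steps counted.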